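Which bonds change in the step `CCC(=O)/[C:5](C)=[S+:7]/[O-:2].c1coc([C:6]#[CH:3])n1>>CCC(=O)[C@@:5]1(C)[S:7][O:2][CH:3]=[C:6]1c1ncco1`, where on its path does the transition state lie, and how high is the barrier?

Two bonds have to be made, C5-C6 and O2-C3. On the left, C5 carries a methyl group and a propanoyl group and stands double-bonded to S7, which bears a formal plus charge, while O2 stands on S7 with a formal minus charge. On the right, C6 is the alkyne carbon that bears the five-membered ring, and C3 is the terminal alkyne carbon with its hydrogen. The new bonds link C5 to C6 and O2 to C3, and a ring of five atoms closes: C5, C6, C3, O2 and S7. Nothing has to break outright as drawn. C5-S7 drops to a single bond, the triple bond C6-C3 becomes a double bond, and the formal charges on S7 and O2 are gone in the drawn product, where S7 and O2 stay joined as ring neighbours. The propanoyl group and the methyl group stay on C5, which becomes a ring carbon with four different neighbours.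

As drawn, from left to right, this step is a 1,3-dipolar cycloaddition of a sulfine (a thiocarbonyl oxide) to an alkyne. This sulfine has two forms, and this step starts from the one with the larger group on carbon across from the oxygen; its barrier and reaction energy count from that form alone.

Throughout, energies are given in electronic energy at B3LYP-D3(BJ)/def2-SVP in the gas phase and a barrier is counted from the complex of the two partners, unless something else is named. Here the bond orders are of Wiberg's kind, in the IAO basis and the charges are IAO charges. Two things stay open until the path is followed: the place of the transition state and its height.

Where on the path does the transition state lie? The transition state is reached at 34% of the stretch of the path in which the bonds change. Look at C5-C6 and O2-C3 there: 34% into the stretch of the path in which the bonds change, the electronic energy at B3LYP-D3(BJ)/def2-SVP in the gas phase stands at 22.1 kcal/mol above the complex of the two partners; C5-C6 is 2.44 Å long (bond order 0.24), O2-C3 is 1.91 Å long (0.43).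

How high is the barrier? The calculation gives a barrier of 22.1 kcal/mol above the complex of the two partners, in electronic energy at B3LYP-D3(BJ)/def2-SVP in the gas phase. Beside it stands a barrier of 30.4 kcal/mol above the complex of the two partners, in electronic energy at ωB97M-V/def2-TZVP//B3LYP-D3(BJ)/def2-SVP in the gas phase.

Is this transition state early or late? At the transition state the two forming bonds stand, on average, at 31% of their change in bond order; under 40% counts as early and over 60% as late, so it is early; the per cent of the stretch measures something else, the place on the way. In the optimised structure the transition state is s-trans: the oxygen of the carbonyl group on C5 stands on the side of its bond to C5 away from the double bond C5-S7. Along the path the bonds change in one stage.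

Back to C5-C6 and O2-C3: 96% into the stretch of the path in which the bonds change, the electronic energy at B3LYP-D3(BJ)/def2-SVP in the gas phase stands at 35.0 kcal/mol below the complex of the two partners; C5-C6 is 1.61 Å long (bond order 0.91), O2-C3 is 1.37 Å long (1.08). At 96% of that stretch the path is not yet at its end: the energy there lies 19.2 kcal/mol above the minimum at the product end of the path. In the calculation the step comes with a -54.2 kcal/mol reaction energy between the minima at the two ends of the path, in electronic energy at B3LYP-D3(BJ)/def2-SVP in the gas phase. A basis as small as def2-SVP describes oxidised sulfur poorly. This step's reaction energy is better taken from ωB97M-V/def2-TZVP, which on the same geometries gives -46.8 kcal/mol.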